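The azide `CS(=O)(=O)[N:6]=[N+:9]=[N-:8]` is a chain of three nitrogens, N6, N9 and N8. N6 carries a methanesulfonyl group through its bond to sulfur, N9 in the middle bears the formal positive charge, and N8 at the open end bears the formal negative charge and has no substituent. The alkene `[CH2:1]=[CH:5]C=O` has two carbons joined by the double bond C1-C5. C1 is a methylene end, while C5 carries one hydrogen and the aldehyde group, whose carbonyl stands right next to the double bond. The reaction as drawn is `CS(=O)(=O)[N:6]=[N+:9]=[N-:8].O=C[CH:5]=[CH2:1]>>CS(=O)(=O)[N:6]1[N:9]=[N:8][C@H:5](C=O)[CH2:1]1`.

As drawn, from left to right, this step is a 1,3-dipolar cycloaddition of an azide to an alkene.

Two new bonds close the ring: N6-C1 forms between the nitrogen with the sulfonyl group and the methylene end, and N8-C5 forms between the terminal nitrogen and the carbon with the aldehyde group. The drawn product holds a ring of five atoms. In that ring, N6 is joined to N9 and C1, and N8 is joined to N9 and C5, with N9 and N8 doubly bonded as drawn. In the drawing, C1-C5 drops to a single bond and N6-N9 drops to a single bond. The aldehyde group stays on C5 and the sulfonyl group stays on N6. The drawing leaves open where on the path the transition state stands and how high it lies.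

The setting, unless another is named: electronic energy, B3LYP-D3(BJ)/def2-SVP, the gas phase, with a barrier measured from the complex of the two partners. The bond orders are of Wiberg's kind, in the IAO basis and the charges are IAO charges. The atoms to watch along the path are N6 and C1, and N8 and C5. 24% of the way along the stretch of the path in which the bonds change, the electronic energy at B3LYP-D3(BJ)/def2-SVP in the gas phase lies 13.0 kcal/mol above the complex of the two partners; N6-C1 measures 2.25 Å (bond order 0.17), N8-C5 measures 2.56 Å (0.09).

Where does the transition state lie? The transition state is reached at 46% of the stretch of the path in which the bonds change. How high does the energy stand there? The climb to it comes out as a 17.2 kcal/mol barrier above the complex of the two partners, in electronic energy at B3LYP-D3(BJ)/def2-SVP in the gas phase. Beside it stands a 20.6 kcal/mol barrier above the complex of the two partners, in electronic energy at ωB97M-V/def2-TZVP//B3LYP-D3(BJ)/def2-SVP in the gas phase. In the transition state the reacting atoms form a ring of five atoms, and the shape is s-cis: the carbonyl group on C5, which does not react, has its oxygen on the same side of its bond to C5 as the double bond C1-C5. Is this transition state early or late? Early or late is judged here by the bond orders: on average the two forming bonds have come 37% of their way at the transition state (early under 40%, late over 60%), which makes it early; the place on the way, in per cent of the stretch, is a second measure. The path has a single stage.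

Then the same atoms again: N6 with C1, N8 with C5. 75% of the way along the stretch of the path in which the bonds change, the electronic energy at B3LYP-D3(BJ)/def2-SVP in the gas phase lies 4.6 kcal/mol above the complex of the two partners; N6-C1 measures 1.62 Å (bond order 0.83), N8-C5 measures 1.99 Å (0.64). The path goes on beyond the point at 75% of that stretch: the energy there is still 18.9 kcal/mol above the minimum at the product end of the path. The calculation gives a reaction energy of -14.3 kcal/mol between the minima at the two ends of the path, in electronic energy at B3LYP-D3(BJ)/def2-SVP in the gas phase.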